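Student: How well can the barrier and the transition state of `CC(C)[N:7]=[N+:9]=[N-:2].COC(=O)C[C:1]#[CH:3]>>COC(=O)C[c:1]1[n:7](C(C)C)[n:9][n:2][cH:3]1` be judged from the structures alone?

Tutor: The forecaster pictured a plain azide meeting a plain alkyne, and it reasoned that the methylene would insulate the ester group from the triple bond. Let us set the structures out properly before we go on. As drawn, from left to right, this step is a 1,3-dipolar cycloaddition of an azide to an alkyne. To keep the two molecules apart by name, partner A is `CC(C)[N:7]=[N+:9]=[N-:2]`, which bears N2, N7 and N9, and partner B is `[CH:3]#[C:1]CC(=O)OC`, which bears C1 and C3. N7 carries the isopropyl group, and C1 carries the methylene that leads to the ester group. N2 is the end nitrogen of the azide, while C3 is the end carbon of the alkyne and bears its hydrogen. N7-C1 and N2-C3 form, and a ring of five atoms closes.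

Now back to the reasoning. The forecaster reasoned that the branched isopropyl group on N7 and the methylene on C1 would stand close together in this arrangement. It expected a slow reaction, with a barrier a bit above that of the other regioisomer. The forecaster judged that N7-C1 should stay the longer of the two forming bonds, and N2-C3 should be the shorter. The forecaster thought that the energy released on closing the ring should bring the transition state toward the reactants. The forecaster argued that the distortion of azide and alkyne would be considerable, and it concluded that the transition state would be central.

Now we can go through the calculation one item at a time, beginning with the geometry. It locates a saddle point with a single imaginary frequency of 433i cm-1. The optimised structure has N7-C1 at 2.21 Å at the transition state, and the forecast of 2.35 Å for N7-C1 proved 0.14 Å too long, which counts as a hit. Turning to the other forming bond, the same structure has N2-C3 at 2.13 Å; the forecast of 2.20 Å for N2-C3 proved 0.07 Å too long, which counts as a hit. For comparison, the finished ring has N7-C1 at 1.36 Å at the product end of the path and N2-C3 at 1.36 Å.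

Lengths alone tell us only part of the story, so let us look at the bonding as well. Here bond orders are Wiberg bond orders in the IAO basis and charges are IAO charges, at B3LYP-D3(BJ)/def2-SVP. The saddle point shows an N7-C1 bond order of 0.27 at the transition state and an N2-C3 bond order of 0.33. Among the bonds of the two molecules, it shows a C1-C3 bond order of 2.53 and an N7-N9 bond order of 1.47. How far have the new bonds come? N7-C1 has made 21% of its change in bond order, and N2-C3 has made 24% of its change in bond order. On average the two forming bonds stand at 22% of their change in bond order. The blind forecast that the transition state would be central does not hold: this is an early transition state.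

What about the orbitals of the separate molecules? The gap from the HOMO of partner A to the LUMO of partner B at B3LYP-D3(BJ)/def2-SVP, 6.8 eV, and the gap from the HOMO of partner B to the LUMO of partner A at B3LYP-D3(BJ)/def2-SVP, 6.7 eV, are about the same. And how is the charge shared out at the saddle point? Partner A carries a net charge of -0.01 e on partner A at the transition state, and partner B carries a net charge of 0.01 e on partner B at the transition state.

Now for the energies. What follows is enthalpy at ωB97M-V/def2-TZVP on geometries from B3LYP-D3(BJ)/def2-SVP in the gas phase, with each barrier counted from the complex of the two partners, wherever nothing else is named. Across the whole path, the calculation has a reaction energy that comes to -67.7 kcal/mol in enthalpy between the minima at the two ends of the path at ωB97M-V/def2-TZVP//B3LYP-D3(BJ)/def2-SVP in the gas phase. That leaves the height of the barrier, the question you began with. Level after level on the same structures (the saddle point and the minima on both sides, from B3LYP-D3(BJ)/def2-SVP), the barrier in enthalpy above the complex of the two partners in the gas phase reads 19.1 kcal/mol at B3LYP-D3(BJ)/def2-SVP, 18.0 kcal/mol at B3LYP-D3(BJ)/6-31G(d), 21.3 kcal/mol at B3LYP-D3(BJ)/def2-TZVP, 22.3 kcal/mol at ωB97X-D/def2-SVP and 23.1 kcal/mol at ωB97M-V/def2-TZVP. The blind forecast of 26.0 kcal/mol for the barrier in enthalpy above the complex of the two partners at ωB97M-V/def2-TZVP//B3LYP-D3(BJ)/def2-SVP in the gas phase proved 2.9 kcal/mol too high.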